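A: The forecaster could see the structures, the bonds that change, the level and the medium; it could see no number of the calculation.

B: Which structures?

A: The step as drawn is `Fc1cccc([C:9]([CH:5]=[CH2:6])=[N+:8]=[N-:4])c1>>Fc1cccc([C:9]2=[CH:5][CH2:6][N:4]=[N:8]2)c1`. The step drawn here, read from left to right, is a 1,5-electrocyclisation of a vinyldiazo compound to a 3H-pyrazole.

B: What changes in the drawing?

A: N4 bonds to C6, and a ring of five atoms closes through C9, C5, C6, N4 and N8. C5-C9 rises to a double bond, and C6-C5 and C9-N8 drop to single bonds. The fluorinated aryl ring stays on C9.

B: What height did the forecaster reason toward?

A: The forecaster reasoned that the aryl group on C9 would spread the density of the diazo carbon and make the reactant more comfortable. That should raise the barrier over a simple alkyl case. The forecaster thought that the meta fluorine would have little effect either way. The forecaster argued that the unsubstituted C6 would add no cost as N4 came near. It reasoned that the terminal nitrogen was nucleophilic enough for an intrinsically easy closure. It judged that the thermal fragility of such compounds should fix the height of the barrier.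

B: And the look of the saddle point?

A: The forecaster expected a clearly downhill step with one bond formed and none broken. It reasoned that the chain had merely to curl. It concluded that C6-N4 should still be long at the transition state and that the transition state should be early.

B: Now the calculation. What is the reference for its energies?

A: Barriers are counted from the minimum at the reactant end of the path; unless something else is named they are given in electronic energy, in the gas phase, at ωB97M-V/def2-TZVP//B3LYP-D3(BJ)/def2-SVP.

B: Does a continuum medium shift the climb?

A: Going from the gas phase to the SMD (solvation model based on density) continuum model of acetonitrile at B3LYP-D3(BJ)/def2-SVP, in electronic energy, lowers the barrier, counted from the reactant at its lowest located minimum, by 1.1 kcal/mol. Going from the gas phase to the SMD (solvation model based on density) continuum model of toluene at B3LYP-D3(BJ)/def2-SVP, in electronic energy, moves the barrier, counted from the reactant at its lowest located minimum, by 0.7 kcal/mol, which counts as about the same.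

B: And across the functionals?

A: Keeping the structures of the saddle point and of the minima on both sides as B3LYP-D3(BJ)/def2-SVP gave them, the barrier in electronic energy above the minimum at the reactant end of the path in the gas phase is 23.9 kcal/mol at B3LYP-D3(BJ)/def2-SVP, 22.1 kcal/mol at B3LYP/6-31G(d), 26.8 kcal/mol at M06-2X/6-311+G(d,p), 27.8 kcal/mol at M06-2X/def2-TZVP and 24.8 kcal/mol at ωB97M-V/def2-TZVP. The blind forecast of 18.0 kcal/mol for the barrier in electronic energy above the minimum at the reactant end of the path at ωB97M-V/def2-TZVP//B3LYP-D3(BJ)/def2-SVP in the gas phase came out 6.8 kcal/mol too low.

B: Where does the path end?

A: The calculation closes the step with a reaction energy in electronic energy between the minima at the two ends of the path at ωB97M-V/def2-TZVP//B3LYP-D3(BJ)/def2-SVP in the gas phase that comes to -15.1 kcal/mol.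

B: Then the new bond. How far apart are the two atoms at the saddle point?

A: The optimised structure has C6-N4 at 2.20 Å at the transition state. The forecast of 2.15 Å for C6-N4 came out 0.05 Å too short, which counts as a hit. The closed ring has C6-N4 at 1.47 Å at the product end of the path.

B: How far have the bonds moved at that point?

A: Bond orders are Wiberg bond orders in the IAO basis and charges are IAO charges, at B3LYP-D3(BJ)/def2-SVP. The saddle point shows a bond order of 0.44 for C6-N4 at the transition state, and C6-N4 has made 39% of its change in bond order. Along the chain the computed structure has a bond order of 1.39 for C5-C9, a bond order of 1.46 for C6-C5 and a bond order of 2.13 for N8-N4.

B: And the charges on the two atoms that join?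

A: For the nitrogen end the calculation has -0.10 e on N4 at the reactant end of the path and -0.08 e on N4 at the transition state. For the carbon end it has -0.32 e on C6 at the reactant end of the path and -0.33 e on C6 at the transition state.

B: What of the path as a whole, and the place of the saddle point on it?

A: Along the path the bonds change in one stage. The blind forecast that the transition state would be early holds: the transition state is early.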